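What barrier and what reaction energy does this step have at each level of theory, when all levels work from the geometries of a single optimisation?

The ring of atoms in which the bonds change can be read from the labels of the reaction: `Clc1cccc([C:5]#[N+:1][O-:7])c1.CC(=O)[C:9]#[CH:3]>>CC(=O)[c:9]1[c:5](-c2cccc(Cl)c2)[n:1][o:7][cH:3]1`. At the saddle point the reacting atoms C5, N1, O7, C3 and C9 form a ring of five atoms. The step drawn here, read from left to right, is a 1,3-dipolar cycloaddition of a nitrile oxide to an alkyne. The first reactant carries the chlorophenyl group on C5, and N1 stands between C5 and O7, with a formal positive charge on N1 and a formal negative charge on O7. The second reactant carries the acetyl group on C9, while C3 bears a hydrogen. Two new bonds form, C5-C9 and O7-C3. C5-N1 and C9-C3 are drawn as triple bonds in the reactants and stand as ring bonds in the product, where the acetyl group remains on C9 and the chlorophenyl group remains on C5.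

The saddle point and the minima on both sides were optimised at B3LYP-D3(BJ)/def2-SVP, and every other level here is a single point on those geometries. How high is the barrier at the level of the optimisation, and what does the whole step release? The setting, unless another is named: electronic energy, B3LYP-D3(BJ)/def2-SVP, the gas phase, with a barrier measured from the separated molecules. On this footing the calculation arrives at a barrier of 6.2 kcal/mol at B3LYP-D3(BJ)/def2-SVP in the gas phase, in electronic energy, above the separated molecules. The step as a whole comes out at a reaction energy of -83.2 kcal/mol at B3LYP-D3(BJ)/def2-SVP in the gas phase, in electronic energy, between the separate, relaxed molecules of the two sides.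

What do the single points give? The series opens with a barrier of 12.1 kcal/mol at B3LYP/6-31G(d)//B3LYP-D3(BJ)/def2-SVP in the gas phase, in electronic energy, above the separated molecules. For the whole step there stands a reaction energy of -79.3 kcal/mol at B3LYP/6-31G(d)//B3LYP-D3(BJ)/def2-SVP in the gas phase, in electronic energy, between the separate, relaxed molecules of the two sides. How far apart are the two barriers? Set against B3LYP-D3(BJ)/def2-SVP, B3LYP/6-31G(d)//B3LYP-D3(BJ)/def2-SVP raises the barrier, counted from the separated molecules, by 5.9 kcal/mol; both barriers are in electronic energy in the gas phase.

Next come two levels that share a functional and differ in basis set. The one with the split-valence basis yields a barrier of 6.3 kcal/mol at PBE0-D3(BJ)/def2-SVP//B3LYP-D3(BJ)/def2-SVP in the gas phase, in electronic energy, above the separated molecules. Its value for the whole step is a reaction energy of -91.0 kcal/mol at PBE0-D3(BJ)/def2-SVP//B3LYP-D3(BJ)/def2-SVP in the gas phase, in electronic energy, between the separate, relaxed molecules of the two sides. Set against B3LYP-D3(BJ)/def2-SVP, PBE0-D3(BJ)/def2-SVP//B3LYP-D3(BJ)/def2-SVP moves the barrier, counted from the separated molecules, by 0.1 kcal/mol: the two values count as about the same; both barriers are in electronic energy in the gas phase. The one with the triple-zeta basis yields a barrier of 8.3 kcal/mol at PBE0-D3(BJ)/def2-TZVP//B3LYP-D3(BJ)/def2-SVP in the gas phase, in electronic energy, above the separated molecules. Its value for the whole step is a reaction energy of -85.5 kcal/mol at PBE0-D3(BJ)/def2-TZVP//B3LYP-D3(BJ)/def2-SVP in the gas phase, in electronic energy, between the separate, relaxed molecules of the two sides. Set against B3LYP-D3(BJ)/def2-SVP, PBE0-D3(BJ)/def2-TZVP//B3LYP-D3(BJ)/def2-SVP raises the barrier, counted from the separated molecules, by 2.1 kcal/mol; both barriers are in electronic energy in the gas phase.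

One other functional remains. The calculation with it yields a barrier of 12.5 kcal/mol at ωB97X-D/def2-TZVP//B3LYP-D3(BJ)/def2-SVP in the gas phase, in electronic energy, above the separated molecules. The whole step stands at a reaction energy of -82.0 kcal/mol at ωB97X-D/def2-TZVP//B3LYP-D3(BJ)/def2-SVP in the gas phase, in electronic energy, between the separate, relaxed molecules of the two sides. Set against B3LYP-D3(BJ)/def2-SVP, ωB97X-D/def2-TZVP//B3LYP-D3(BJ)/def2-SVP raises the barrier, counted from the separated molecules, by 6.3 kcal/mol; both barriers are in electronic energy in the gas phase.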